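The question is which bonds change in the step `O=[c:2]1[o:8][c:1](-c2ccc(-c3ccc(Br)cc3)s2)[n:7][s:5]1>>O=[C:2]=[O:8].Brc1ccc(-c2ccc([C:1]#[N+:7][S-:5])s2)cc1` and how high its barrier is. The step drawn here, read from left to right, is a loss of carbon dioxide from a 1,3,4-oxathiazol-2-one to a nitrile sulfide. On C1 sits a thiophene ring, attached through a carbon next to the thiophene sulfur; the other carbon next to that sulfur bears a para-bromophenyl group. C2 carries a carbonyl oxygen outside the ring and is bonded to O8 and S5 as well. O8, N7 and S5 bear no substituent. The reactant `O=[c:2]1[o:8][c:1](-c2ccc(-c3ccc(Br)cc3)s2)[n:7][s:5]1` has a ring of five members, in the order C2, O8, C1, N7, S5, and its double bond within that ring joins C1 and N7. None of the bonds in the thiophene ring or the bromophenyl group is among those that change, and no hydrogen atom moves. Two bonds of the ring break, C1-O8 and S5-C2, and no bond forms between atoms that were apart. The ring opens into two fragments: C2 with both of its oxygens on one side, and C1, N7 and S5 with the aryl chain on the other. C2-O8 rises to a double bond, and C2 stands at the centre of `O=C=O` with a double bond to each oxygen. C1-N7 rises to a triple bond in `[S-:5][N+:7]#[C:1]c1ccc(-c2ccc(Br)cc2)s1`. There C1 bears the thiophene ring and N7, N7 has a formal positive charge, and S5, attached to N7 alone, has a formal negative charge. Electronic energies in the gas phase, barriers from the reactant at its lowest located minimum; both levels on geometries from B3LYP-D3(BJ)/def2-SVP. The barrier of this step: 33.9 kcal/mol at B3LYP-D3(BJ)/def2-SVP; 33.5 kcal/mol at B3LYP-D3(BJ)/def2-TZVP; the move, -0.4 kcal/mol. Its class, 97 steps computed alike, has a median of -0.6 kcal/mol for that change, with eight of ten from -0.8 kcal/mol to -0.3 kcal/mol: this step lies inside that span. For a next step of this class computed alike: add the class's median to the barrier at B3LYP-D3(BJ)/def2-SVP and allow for 0.3 kcal/mol: so near the sum came to the barrier at B3LYP-D3(BJ)/def2-TZVP in eight of ten or more of these steps. For this step the sum is 33.3 kcal/mol and the barrier at B3LYP-D3(BJ)/def2-TZVP 33.5 kcal/mol: 0.2 kcal/mol apart, within the allowance. B3LYP-D3(BJ)/def2-TZVP puts this step's barrier too low: on the same geometries ωB97M-V/def2-TZVP gives 42.2 kcal/mol.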